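The reactant `CC(C)C[C-:2]([CH:3]=[CH2:8])[N+:9](C)=[CH2:1]` carries an isobutyl group on C2, the carbon with the formal negative charge, and a methyl group on N9, the nitrogen with the formal positive charge; the product is `CC(C)C[C:2]1=[CH:3][CH2:8][CH2:1][N:9]1C`. As drawn, from left to right, this step is a 1,5-electrocyclisation of a C-vinyl azomethine ylide. C2 also carries the vinyl group made up of C3 and C8, and N9 is double-bonded to C1. The reactant is a single molecule with two opposite formal charges on neighbouring atoms, and its two unsubstituted methylene ends are C1 and C8, each with two hydrogens. The product is a single neutral molecule with a five-membered ring made of N9, C2, C3, C8 and C1. The one new bond between heavy atoms is C1-C8, which joins the two methylene ends. C3-C8 drops to a single bond, and N9-C1 drops to a single bond. C2-C3 rises to a double bond, with C2 bonded to N9 in the ring, an enamine arrangement. Both formal charges are gone on the product side. There C1 and C8 are ring methylene groups, and C3 is the ring carbon with one hydrogen. Throughout this class one molecule becomes another; the geometries, the harmonic frequencies and the energies all come from one level, B3LYP-D3(BJ)/def2-SVP in the gas phase; for both reaction energies the reactant side's energy is taken off the product side's: a difference between the reactant and the product, each at its lowest located minimum; each species counts as an ideal gas at 1 atm, 298.15 K. This step's reaction energy is -39.2 kcal/mol in electronic energy and -36.9 kcal/mol in free energy: a correction of +2.3 kcal/mol. +1.0 kcal/mol is the entropy term by itself: with the count of molecules unchanged, translation carries over and rotation nearly so; the rest of the correction, +1.3 kcal/mol, is zero-point energy and thermal enthalpy. Leaving the class aside and counting all 14,077 computed steps in which one molecule becomes another, none larger than 26 non-hydrogen atoms, the corrections centre on a median of 0.0 kcal/mol, with four in five between -1.7 kcal/mol and +2.8 kcal/mol; for any such step of a class not counted here the electronic reaction energy stands as the estimate; margin 2.8 kcal/mol. Set apart as this class, 124 counted steps show a median correction of +2.7 kcal/mol, with +2.1 kcal/mol to +3.2 kcal/mol for four in five; the step told here stands inside that range. The class's rule gives a further step's reaction energy in free energy as its electronic reaction energy plus 2.7 kcal/mol, give or take 0.6 kcal/mol, as far as that range reaches from the median; the margins told here describe the correction's spread, not the reaction energy's accuracy. On this step the coarser rule adds nothing: -39.2 kcal/mol against -36.9 kcal/mol computed, 2.3 kcal/mol apart, inside the coarser rule's margin of 2.8 kcal/mol. The class's rule on this step: -39.2 kcal/mol plus 2.7 kcal/mol gives -36.5 kcal/mol, 0.4 kcal/mol from the computed -36.9 kcal/mol, inside the class's margin of 0.6 kcal/mol; here the class's rule comes nearer.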